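`COC(OC)[C:8](=[C:4]=[O:7])[C:2](C)=[O:10].CO[C:5]#[CH:1]>>COC(OC)[c:8]1[c:4](=[O:7])[cH:1][c:5](OC)[o:10][c:2]1C`

`COC(OC)[C:8](=[C:4]=[O:7])[C:2](C)=[O:10].C[C:5]#[CH:1]>>COC(OC)[c:8]1[c:4](=[O:7])[cH:1][c:5](C)[o:10][c:2]1C`

One class holds both reactions shown: taken from left to right as drawn, either one is a [4+2] cycloaddition of an alpha-oxoketene with an alkyne to a 4H-pyran-4-one.

The single change between the two reactions is the group on C5 of the alkyne: a methoxy group in the methoxy member and a methyl group in the methyl member. The left-hand side of each reaction holds two molecules. One is the alpha-oxoketene, common to both members. In it, C8 carries a dimethoxymethyl group, is double-bonded to the ketene carbon C4, which bears O7, and is single-bonded to the acetyl carbon C2, which bears O10. The other is the alkyne, with hydrogen on C1 and the changed group on C5. The right-hand side of each reaction holds one molecule with a six-membered ring. That ring runs through C8, C4, C1, C5, O10 and C2. In both members, two bonds form: O10-C5 and C4-C1. C2-C8 rises to a double bond, O10-C2 drops to a single bond, C8-C4 drops to a single bond, and C5-C1 drops from a triple bond to a double bond. No pair of atoms bonded on the left-hand side is left unbonded on the right-hand side. The changed group sits directly on C5, an atom whose bonds change. On the left-hand side, C5 is an end of the triple bond; on the right-hand side, it is the ring carbon between O10 and C1.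

The structures of reactants and products were optimised once, at B3LYP-D3(BJ)/def2-SVP, and their harmonic frequencies come from that level too; lower means more negative or less positive, and a lower member is named only where the two differ by more than 1.0 kcal/mol; the reaction energies compared come from the single level B3LYP-D3(BJ)/def2-SVP, for the gas phase; for both members the reaction energy is taken between the separate, relaxed molecules of the two sides, right-hand side less left-hand side; free energy is meant at 298.15 K, with each molecule as an ideal gas at 1 atm; where two molecules become one, the free motion of two is traded for vibration in one, and the entropy so lost puts the reaction energy in free energy above the electronic one. In electronic energy the reaction energy of the methoxy member is -76.3 kcal/mol and that of the methyl member -65.2 kcal/mol; the methoxy member's reaction energy is the lower of the two, by 11.1 kcal/mol. For the reaction energy in free energy the calculation returns -56.9 kcal/mol for the methoxy member and -46.3 kcal/mol for the methyl member: the methoxy member is lower in reaction energy by 10.6 kcal/mol. The methyl member's reaction energy less the methoxy member's equals the energy of an exchange on paper, in which the methyl member's reaction runs forwards and the methoxy member's backwards. The methoxy member's reaction energy shifts by +19.4 kcal/mol between electronic energy and free energy; the methyl member's shifts by +18.9 kcal/mol; the difference reads +11.1 kcal/mol in electronic energy and +10.6 kcal/mol in free energy and so changes by 0.5 kcal/mol. The count for this class covers 333 pairs built from 229 reactions: by size, reaction energies shift by 18.8 kcal/mol in the median and differences change by 0.5 kcal/mol; eight in ten differences change by no more than 1.1 kcal/mol; a lower member is named in electronic energy in 217 pairs; in free energy that member stays lower in 201, gives way in none, and the call is too close in 16; this pair is part of that count. For a pair of the class that was not counted, the difference in electronic energy is kept as the estimate in free energy, with 1.1 kcal/mol either way covering eight cases out of ten; of the 217 ranked pairs the ranking survives in 201; one reaction energy alone shifts by 18.8 kcal/mol in the median, at least double the 0.5 kcal/mol of a difference; what is measured is the change of the kind of energy, not the error of the harmonic treatment. Held against that rule, this pair's difference changes by 0.5 kcal/mol, within the rule's 1.1 kcal/mol; in electronic energy as in free energy, the lower reaction energy belongs to the methoxy member.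

How often such an estimate holds was counted on some computed cases of the class; for further cases it may hold less often.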